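`CC(C)/[CH:4]=[S+:2]/[O-:1].CCS[CH:7]=[CH2:8]`

Notes to self, for the next read-through. The ring to watch is the one the reacting atoms form at the transition state, five atoms in all, C4, S2, O1, C8 and C7, and the step as drawn is `CC(C)/[CH:4]=[S+:2]/[O-:1].CCS[CH:7]=[CH2:8]>>CCS[C@@H:7]1[C@H:4](C(C)C)[S:2][O:1][CH2:8]1`. The step drawn here, read from left to right, is a 1,3-dipolar cycloaddition of a sulfine (a thiocarbonyl oxide) to an alkene. This sulfine has two forms, and this step starts from the one with the larger group on carbon across from the oxygen; its barrier and reaction energy count from that form alone.

Reading the structures: C4 carries the isopropyl group and one hydrogen and is double-bonded to S2, which carries O1, with a formal plus charge on S2 and a formal minus charge on O1. On the other partner, C7 carries the ethylthio group and C8 is the methylene end. Two bonds form, C4-C7 and O1-C8. C7-C8 drops to a single bond, and so does C4-S2. In the product S2 and O1 are still joined, and the formal charges are gone. The transition state is endo, with ethylthio as the reference group.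

What is open? How high is the saddle point, how much energy does the whole step release, and how far apart do different levels of theory put those two numbers?

The saddle point and the minima on both sides were optimised at B3LYP-D3(BJ)/def2-SVP, and every other level in these notes is a single point on those geometries. The level is B3LYP-D3(BJ)/def2-SVP in the gas phase, the energies are given in electronic energy and a barrier is counted from the separated molecules, unless something else is named. The calculation gives a 10.6 kcal/mol barrier above the separated molecules, in electronic energy at B3LYP-D3(BJ)/def2-SVP in the gas phase. For the whole step it has a -41.6 kcal/mol reaction energy between the separate, relaxed molecules of the two sides, in electronic energy at B3LYP-D3(BJ)/def2-SVP in the gas phase.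

Now the other levels, one name at a time. What does B3LYP/6-31G(d) make of those geometries? Single points on those geometries give a 23.0 kcal/mol barrier above the separated molecules, in electronic energy at B3LYP/6-31G(d)//B3LYP-D3(BJ)/def2-SVP in the gas phase. Across the whole step they come to a -29.2 kcal/mol reaction energy between the separate, relaxed molecules of the two sides, in electronic energy at B3LYP/6-31G(d)//B3LYP-D3(BJ)/def2-SVP in the gas phase. How far is that barrier from the one at the geometry's own level? Set against B3LYP-D3(BJ)/def2-SVP, B3LYP/6-31G(d)//B3LYP-D3(BJ)/def2-SVP raises the barrier, counted from the separated molecules, by 12.4 kcal/mol; both barriers are in electronic energy in the gas phase.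

Then M06-2X/6-31G(d), another functional on the basis set of the level before, again on the same geometries. Here the saddle point comes out with a 14.4 kcal/mol barrier above the separated molecules, in electronic energy at M06-2X/6-31G(d)//B3LYP-D3(BJ)/def2-SVP in the gas phase. The whole step has a -48.7 kcal/mol reaction energy between the separate, relaxed molecules of the two sides, in electronic energy at M06-2X/6-31G(d)//B3LYP-D3(BJ)/def2-SVP in the gas phase. And the distance from the geometry's own level? Set against B3LYP-D3(BJ)/def2-SVP, M06-2X/6-31G(d)//B3LYP-D3(BJ)/def2-SVP raises the barrier, counted from the separated molecules, by 3.8 kcal/mol; both barriers are in electronic energy in the gas phase. Outside that comparison, ωB97M-V/def2-TZVP, which benchmarks usually find more accurate, gives this step a barrier of 23.0 kcal/mol on the same geometries. For steps of this kind ωB97M-V/def2-TZVP puts the reaction energy about 17 kcal/mol higher than M06-2X/6-31G(d) does, which would make it about -32 kcal/mol for this step.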